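`N[CH2:4]N.N[CH:5]=[O:2]`

Two amino groups sit on the carbon C4 and one amino group sits on the carbonyl carbon C5 in the reaction `N[CH2:4]N.N[CH:5]=[O:2]>>N[C@@H:5]([OH:2])[CH:4](N)N`. A carbon-carbon bond forms, a hydrogen-oxygen bond forms, a carbon-hydrogen bond breaks and a carbon-oxygen double bond becomes a single bond: this pattern the step shares with the other members of its class, steps that start from two molecules, all from a public data set, all recomputed at one level. In the steps of one class the same bonds change and the same ones share an atom; the members have at most 10 non-hydrogen atoms. The molecule `N[CH2:4]N` is methanediamine: C4 is its only carbon, flanked by the two amino groups and carrying two hydrogens, of which H4 is the one that reacts. The molecule `N[CH:5]=[O:2]` is formamide: beside its amino group, C5 bears one hydrogen and is doubly bonded to the oxygen O2. The new C4-C5 bond joins the carbon of one molecule to the carbon of the other. The C4-H4 bond breaks, and H4 takes up a new bond to the carbonyl oxygen, the H4-O2 bond. The C5-O2 bond drops to a single bond. In the product `N[CH:4](N)[C@@H:5](N)[OH:2]`, C4 now bears two amino groups, one hydrogen and C5, while C5, drawn as a stereocentre, bears an amino group, a hydroxyl group made up of O2 and the former H4, one hydrogen and C4. In this class two molecules meet at the saddle point; its barriers here are measured from the separated molecules, at B3LYP-D3(BJ)/def2-SVP, gas phase, on that level's own geometries and harmonic frequencies. Zero-point energy is what a molecule's vibrations keep at absolute zero; a barrier takes in its change from starting point to saddle point. This step's barrier: 74.7 kcal/mol in electronic energy, 72.5 kcal/mol with zero-point energy; the correction is -2.2 kcal/mol. In the 86 steps counted for this class the median correction is -2.0 kcal/mol, four in five from -2.9 kcal/mol to -1.0 kcal/mol; this step's correction lies inside that range. To estimate a further step of this class, take 2.0 kcal/mol off its electronic barrier and expect to be within 1.0 kcal/mol, as for at least four in five counted steps. 74.7 kcal/mol less 2.0 kcal/mol leaves 72.7 kcal/mol; computed: 72.5 kcal/mol; the gap, 0.2 kcal/mol, lies inside the margin.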